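In `C[C@@H:1]1[N:9]=[N:6][CH2:7][CH:2]=[C:5]1C(F)(F)F>>C/[CH:1]=[C:5](\C(F)(F)F)[CH:2]=[CH2:7].[N:9]#[N:6]` two bonds have to break, C1-N9 and C7-N6, and no new pair of atoms gets joined. The rest is bookkeeping on bonds already there. C1-C5 rises to a double bond, C2-C7 rises to a double bond, C5-C2 drops to a single bond, and N6-N9 rises to a triple bond.

Walk round the starting material and the reason for that list is plain to see. It is a six-membered ring of four carbons and two nitrogens, and the two nitrogens stand next to each other, joined by a double bond. C1 carries a methyl group and one hydrogen and is bonded to N9 and C5. N6 is bonded to C7, a methylene carbon. C7 is bonded to C2, which carries one hydrogen, and C2 is joined by the ring's carbon-carbon double bond to C5, which bears the trifluoromethyl group. So each nitrogen is held to the carbon skeleton by one single bond, and those are the two bonds that go.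

Cut both and the two nitrogens leave the ring as one molecule, `N#N`, with a triple bond between them. Four carbons stay behind as an open chain running C1, C5, C2, C7. The product is the diene `[CH2:7]=[CH:2]/[C:5](=[CH:1]/C)C(F)(F)F`, with the methyl group on C1, the trifluoromethyl group on C5, and C7 as its methylene end. C1 goes in as a stereocentre and comes out as a double-bond carbon, so the stereocentre is gone. All of this is one step on the path, with one saddle point between the ring and the two products. How high is that saddle point?

Energies are electronic, at B3LYP-D3(BJ)/def2-SVP; the barrier is counted from the minimum at the reactant end of the path; each number in a solvent rests on single points at the gas-phase geometries and is set against the gas phase; 0.5 kcal/mol or less counts as about the same. For this loss of nitrogen the calculation finds a barrier of 8.4 kcal/mol in the gas phase. The methyl group on C1 and the trifluoromethyl group on C5 stay attached across the whole step. In the conductor-like model acetonitrile raises the barrier by 1.8 kcal/mol and toluene raises it by 1.0 kcal/mol. N6 and N9 stay bonded to each other across the step as well. In SMD acetonitrile raises the barrier by 2.5 kcal/mol and toluene raises it by 1.3 kcal/mol. For acetonitrile SMD leaves the barrier 0.7 kcal/mol above the conductor-like model's, the larger of the two gaps between the models. By charge is meant the IAO charge. The labelled atoms are the ring atoms C1, C2, C5, C7, N6 and N9, and at them C1-N9 and C7-N6 break, C1-C5 and C2-C7 rise to double bonds, N6-N9 rises to a triple bond and C5-C2 drops to a single bond. Signs aside, the labelled atoms bear about as much charge at the transition state as at the reactant end of the path. In every 100 steps computed alike whose labelled atoms bear about as much charge, signs aside, at the transition state, acetonitrile in the conductor-like model lowers the barrier in 51, raises it in 16 and leaves it about the same in 33: this step belongs to the 16 with the higher barrier; in SMD acetonitrile raises this step's barrier.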